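`O=[C:2]([N:8]=[N+:3]=[N-:1])[C:7]1(c2ccccn2)CCC1>>[N:1]#[N:3].O=[C:2]=[N:8][C:7]1(c2ccccn2)CCC1`

`COc1ccccc1[C:7]1([C:2](=O)[N:8]=[N+:3]=[N-:1])CCC1>>COc1ccccc1[C:7]1([N:8]=[C:2]=O)CCC1.[N:3]#[N:1]`

The pair shown is made of two reactions of a single class: from left to right as drawn, a Curtius rearrangement each time.

The 2-pyridyl member and the 2-methoxyphenyl member differ in one group, the one on C7: in the 2-pyridyl member it is a pyridine ring, joined through the carbon next to its ring nitrogen; in the 2-methoxyphenyl member it is a benzene ring with a methoxy group on the carbon next to the point of attachment. The left-hand side of each reaction holds one molecule, an acyl azide. There, C7 is a carbon of a four-membered ring and carries the changed group and the carbonyl carbon C2, and C2 is bonded to the azide chain of N8, N3 and N1. The right-hand side holds two molecules, an isocyanate and dinitrogen. The same bonds change in both members. C7-N8 is a new bond on the right-hand side. C7-C2 is gone, and N8-N3 is gone as well. C2-N8, a single bond on the left, rises to a double bond. N3-N1, drawn double on the left, is a triple bond on the right, and those two atoms make up the dinitrogen. The changed group is bonded directly to C7 on both sides, so it sits on an atom whose bonds change. The pyridine nitrogen and the methoxy-bearing ring carbon each stand two bonds from C7.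

The four reaction energies are electronic energies, computed for the gas phase; the four numbers rest on the structures optimised at B3LYP-D3(BJ)/def2-SVP; one definition serves both members: right-hand side less left-hand side, taken between the separate, relaxed molecules of the two sides; two reaction energies within 1.0 kcal/mol of each other are too close to call; otherwise the more negative one is named as the lower.

At B3LYP-D3(BJ)/def2-SVP, -46.3 kcal/mol is computed as the reaction energy of the 2-pyridyl member, -44.6 kcal/mol as that of the 2-methoxyphenyl member; the 2-pyridyl member's reaction energy is the lower of the two, by 1.7 kcal/mol.

For the reaction energy at ωB97M-V/def2-TZVP the calculation returns -55.5 kcal/mol for the 2-pyridyl member and -54.2 kcal/mol for the 2-methoxyphenyl member, so that the 2-pyridyl member lies 1.3 kcal/mol lower.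

The difference, the 2-methoxyphenyl member's reaction energy less the 2-pyridyl member's, is itself a reaction energy: that of a formal exchange, the 2-methoxyphenyl member's reaction run forwards and the 2-pyridyl member's run backwards.

From B3LYP-D3(BJ)/def2-SVP to ωB97M-V/def2-TZVP, -9.2 kcal/mol is the shift of the 2-pyridyl member's reaction energy and -9.6 kcal/mol that of the 2-methoxyphenyl member's; with its sign, the difference is +1.7 kcal/mol before and +1.3 kcal/mol after the change, 0.4 kcal/mol apart.

For this class the count runs over 297 pairs, which draw on 203 reactions: by size, reaction energies shift by 9.1 kcal/mol in the median and differences change by 0.2 kcal/mol; eight in ten differences change by no more than 0.5 kcal/mol; a lower member can be named at B3LYP-D3(BJ)/def2-SVP in 148 pairs: at ωB97M-V/def2-TZVP the same member is lower in 135, the other in none, and the call is too close in 13; this pair was itself counted.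

Given a further pair from this class, take the difference at ωB97M-V/def2-TZVP to be its value at B3LYP-D3(BJ)/def2-SVP: within 0.5 kcal/mol of that value eight times out of ten; in 135 of the 148 ranked pairs the lower member stays the same; single reaction energies are shifted at least twice as much, 9.1 kcal/mol against 0.2 kcal/mol in the median; whether either level is right in itself, these counts do not say.

Held against that rule, this pair's difference changes by 0.4 kcal/mol, within the rule's 0.5 kcal/mol; at B3LYP-D3(BJ)/def2-SVP as at ωB97M-V/def2-TZVP, the lower reaction energy belongs to the 2-pyridyl member.

How often such an estimate holds was counted on some computed cases of the class; for further cases it may hold less often.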